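The reactant `[CH2:8]=[N:7][CH:3](C)C` is an imine with five non-hydrogen atoms, no ring and no formal charge. N7 carries an isopropyl group through C3 and is double-bonded to a methylene end, C8. C3 bears two methyl groups and the hydrogen H3, and its fourth bond goes to N7. C8 bears H8 and one further hydrogen, and N7 bears no hydrogen. The step as drawn is `C[CH:3](C)[N:7]=[CH2:8]>>C[C:3](C)=[N+:7]=[CH-:8].[H][H]`. The bonds that change in this step: a hydrogen-hydrogen bond forms, two carbon-hydrogen bonds break and a carbon-nitrogen single bond becomes a double bond; the members of its class, steps that start from one molecule, drawn from two public data sets and recomputed here, share this pattern. In the steps of one class the same bonds change and the same ones share an atom; the members have at most 7 non-hydrogen atoms. One molecule enters and two leave. C8 and C3 are both bonded to N7, so the two hydrogens that depart start on the carbon atoms at either side of one nitrogen. C8-H8 breaks, C3-H3 breaks, and H8-H3 forms, which gives dihydrogen, `[H][H]`, as a separate molecule. In the other product, `[CH-:8]=[N+:7]=[C:3](C)C`, C3-N7 rises to a double bond, which makes C3, N7 and C8 a chain of cumulated double bonds. C3 now bears its two methyl groups and no hydrogen, N7 carries a formal positive charge, and C8 bears a single hydrogen and a formal negative charge. Barriers from the minimum at the reactant end of the path, in electronic energy, in the gas phase, on geometries optimised at B3LYP-D3(BJ)/def2-SVP. -1.5 kcal/mol: by so much this step's barrier moves from B3LYP/def2-SVP, 70.9 kcal/mol, to B3LYP-D3(BJ)/def2-SVP, 69.4 kcal/mol. In its class, 49 steps computed alike, the same change comes to -1.6 kcal/mol in the median and to between -2.1 kcal/mol and -1.2 kcal/mol in eight of ten: this step lies inside that span. What carries over to a next step computed alike is the barrier at B3LYP/def2-SVP plus the class's median, with an allowance of 0.5 kcal/mol, as an estimate of the barrier at B3LYP-D3(BJ)/def2-SVP: eight of ten or more of the counted steps lay inside. 1.5 kcal/mol is this step's miss with nothing added, 0.1 kcal/mol its miss with the median added (70.9 kcal/mol gives 69.3 kcal/mol, against 69.4 kcal/mol at B3LYP-D3(BJ)/def2-SVP); the second is within the allowance. The 49 steps counted include this step.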